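`[H]/[N:6]=[C:5](C)/[N:8]=[CH:2]/C.C=[CH:3]C`

Look first at what sits on the atoms that matter. C2 carries a methyl group and one hydrogen, and it is doubly bonded to N8. C3 carries a methyl group, H3 and a methylene end. C5, between N6 and N8, bears a methyl group, and N6 carries one hydrogen. Written out, the reaction is `[H]/[N:6]=[C:5](C)/[N:8]=[CH:2]/C.C=[CH:3]C>>C=[C:3](C)[CH:2](C)/[N:8]=[C:5](/C)[NH2:6]`.

Which bonds must change? C2-C3 forms and N6-H3 forms, while C3-H3 breaks. C5-N6 drops to a single bond, C5-N8 rises to a double bond and C2-N8 drops to a single bond. The reacting atoms C3, H3, N6, C5, N8 and C2 make a ring of six atoms in the transition state.

What would one expect from these structures alone? The forecaster reasoned that H3 would have to leave a doubly bonded carbon and that this strong bond would be costly to cleave. It thought that no allylic help would be on offer, and that nothing would compensate for that cost. The forecaster reasoned that the hydrogen transfer would be the hardest work, so N6-H3 should form before C2-C3. The transition state was expected to sit late, close to the product in the position of H3. The forecaster expected a path in two stages, with C2-C3 forming in a second phase.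

Now to the calculation. Barriers are counted from the complex of the two partners; unless something else is named they are given in electronic energy, in the gas phase, at B3LYP-D3(BJ)/def2-SVP. Charges are IAO charges and bond orders are Wiberg bond orders in the IAO basis.

How far is C3 from C2, and how far is H3 from N6? 25% into the stretch of the path in which the bonds change, the electronic energy at B3LYP-D3(BJ)/def2-SVP in the gas phase stands at 19.8 kcal/mol above the complex of the two partners; C2-C3 is 2.40 Å long (bond order 0.09), N6-H3 is 1.70 Å long (0.11), C3-H3 is 1.09 Å long (0.81).

Where does the saddle point itself stand? The transition state lies at 54% of the stretch of the path in which the bonds change. The blind forecast that the transition state would be late does not hold: judged by how far the bond changes have come, the transition state is central.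

How high is that saddle point? The calculation gives a barrier in electronic energy above the complex of the two partners at B3LYP-D3(BJ)/def2-SVP in the gas phase that comes to 32.5 kcal/mol. Beside it stands a barrier in electronic energy above the complex of the two partners at ωB97M-V/def2-TZVP//B3LYP-D3(BJ)/def2-SVP in the gas phase that comes to 37.9 kcal/mol. The blind forecast of 46.0 kcal/mol for the barrier in electronic energy above the complex of the two partners at B3LYP-D3(BJ)/def2-SVP in the gas phase was 13.5 kcal/mol too high.

Does C2-C3 really trail N6-H3 at the transition state? At the transition state, N6-H3 and C2-C3 are about equally far along, and C3-H3 and N6-H3 are about equally far along at the transition state.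

And where does each of the three bonds reach its midpoint? C2-C3 is half changed at 58% of the stretch of the path in which the bonds change, N6-H3 is half changed at 55% of that stretch, and C3-H3 is half changed at 54% of that stretch. Then the sequence: the blind forecast that N6-H3 would change before C2-C3 along the path stays open: the calculation does not settle it. One check remains, on the shape of the whole path: the forecast that the path would run in two stages does not hold: the path runs in one stage.

What is left of C3-H3 at the far side of the stretch? 98% into the stretch of the path in which the bonds change, the electronic energy at B3LYP-D3(BJ)/def2-SVP in the gas phase stands at 4.7 kcal/mol below the complex of the two partners; C2-C3 is 1.73 Å long (bond order 0.89), N6-H3 is 1.02 Å long (0.86), C3-H3 is 1.92 Å long (0.04).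

At 98% of that stretch the path is not yet at its end: the energy there lies 15.6 kcal/mol above the minimum at the product end of the path. The calculation finds a reaction energy in electronic energy between the minima at the two ends of the path at B3LYP-D3(BJ)/def2-SVP in the gas phase that comes to -20.3 kcal/mol.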